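Which groups sit at the reacting atoms of `FC(F)[C:8]#[N+:1][S-:7].N#CC/[N:2]=[CH:4]/c1ccccc1>>N#CC[N:2]1[S:7][N:1]=[C:8](C(F)F)[C@@H:4]1c1ccccc1`? In the first molecule, `FC(F)[C:8]#[N+:1][S-:7]`, C8 carries a difluoromethyl group and is joined by a triple bond to N1. N1 bears a formal positive charge and is bonded to S7, the end atom of the chain, which bears a formal negative charge. In the second molecule, `N#CC/[N:2]=[CH:4]/c1ccccc1`, C4 carries a hydrogen and a phenyl group and is joined by a double bond to N2. N2 carries a cyanomethyl group, whose methylene carbon links it to the cyano group.

As drawn, from left to right, this step is a 1,3-dipolar cycloaddition of a nitrile sulfide to an imine.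

This way round is one of two ways in which these two partners could add; calculation alone does not settle which way such partners take in an experiment.

What stands on the right-hand side? The product `N#CC[N:2]1[S:7][N:1]=[C:8](C(F)F)[C@@H:4]1c1ccccc1` is a single neutral molecule with a five-membered ring, drawn with no formal charges. The ring runs from N2 to S7, N1, C8 and C4, then back to N2.

Which bonds are new, and which are gone? Two bonds form: C8-C4 links the two carbons, and S7-N2 links the sulfur to the imine nitrogen. No bond breaks outright. C8-N1 is a triple bond on the left and a double bond on the right, and C4-N2 drops to a single bond.

What surrounds the reacting atoms in the product? C4 has four single bonds, to hydrogen, the phenyl group, N2 and C8, and it is drawn with one defined configuration. N2 has three single bonds, to C4, S7 and the methylene carbon. S7 stands between N1 and N2.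

A reaction energy is the difference between the separate, relaxed molecules of the two sides; only the level of the energy changes: the geometries are those of B3LYP-D3(BJ)/def2-SVP; all energies are electronic energies in the gas phase.

This step's reaction energy is -34.4 kcal/mol at M06-2X/def2-TZVP and -40.1 kcal/mol at ωB97M-V/def2-TZVP: a shift of -5.7 kcal/mol.

Over 69 counted steps of this class, the same change of level shifts the reaction energy by -4.5 kcal/mol in the median, by -5.3 kcal/mol to -3.7 kcal/mol in eight of ten; this step is not among those counted; it lies under that span.

For a further step in this class, take 4.5 kcal/mol off its reaction energy at M06-2X/def2-TZVP to estimate the one at ωB97M-V/def2-TZVP; the margin is 0.8 kcal/mol (how far the span above reaches from its median); such a margin covers the move from one level to the other and says nothing of the error left at the second.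

Worked on this step, -34.4 kcal/mol less 4.5 kcal/mol makes -38.9 kcal/mol, against -40.1 kcal/mol at ωB97M-V/def2-TZVP; 1.2 kcal/mol apart, outside the margin.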